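The ring of atoms in which the bonds change has six members, and all six carry labels in the reaction as drawn: `C[C:1](=[CH2:2])[CH:5]=[O:9].C1C[CH:7]=[CH:3]O1>>C[C:1]1=[CH:5][O:9][C@H:3]2OCC[C@H:7]2[CH2:2]1`. As drawn, from left to right, this step is a hetero-Diels-Alder reaction of a heterodiene with an alkene. Two molecules stand on the left. Methacrolein, `[CH2:2]=[C:1](C)[CH:5]=[O:9]`, is an aldehyde: its carbon C5 is double-bonded to O9 and joined to C1, and C1 is double-bonded to the methylene end C2. The partner, `[CH:7]1=[CH:3]OCC1`, is a cyclic enol ether with a ring of five atoms, and its carbon-carbon double bond is C7-C3. One molecule stands on the right, `C[C:1]1=[CH:5][O:9][C@H:3]2OCC[C@H:7]2[CH2:2]1`, with a new ring of six atoms fused to the ring of five along C7-C3. Two bonds are new on the product side. C2-C7 forms between the methylene end and the ring carbon C7, and O9-C3 forms between the aldehyde oxygen and the ring carbon C3. The double bonds of the left side are gone: C2-C1 drops to a single bond, C5-O9 drops to a single bond, and C7-C3 drops to a single bond. C1-C5 rises to a double bond. The methyl group stands on C1, and the ether oxygen of the partner stands on C3. C3 and C7 each carry one hydrogen and are the two stereocentres of the product as drawn. In this class two molecules become one; each reaction energy is the difference between the separate, relaxed molecules of the two sides: what the product side has, less what the reactant side has; the geometries, the harmonic frequencies and the energies all come from one level, B3LYP-D3(BJ)/def2-SVP in the gas phase. The correction of this step is +5.3 kcal/mol: its reaction energy is -33.4 kcal/mol in electronic energy and -28.1 kcal/mol with zero-point energy. Every vibration keeps some energy even at absolute zero, its zero-point energy; one molecule made from two has more vibrations than the two had together. Taking every class together, over 22,029 computed steps in which two molecules become one, none larger than 28 non-hydrogen atoms, the correction has a median of +4.5 kcal/mol, and four in five lie between +3.4 kcal/mol and +5.6 kcal/mol; for a step whose class is not counted, that gives: electronic reaction energy plus 4.5 kcal/mol, margin 1.1 kcal/mol. That count is mostly of cycloadditions, though, and a whole class of any kind can lie outside its margin. In this one class 174 steps are counted: median correction +5.3 kcal/mol, four fifths of them between +4.9 kcal/mol and +6.0 kcal/mol; this step's own correction lies inside that range. To estimate the reaction energy with zero-point energy of a further step of this class, add 5.3 kcal/mol to its electronic reaction energy and allow 0.7 kcal/mol (how far that range reaches from its median); it is the correction's spread that the margin measures: how accurate the reaction energy is at this level is another matter. Worked on this step, the rule by the count of molecules gives -28.9 kcal/mol; computed: -28.1 kcal/mol; 0.8 kcal/mol apart, inside the count's margin of 1.1 kcal/mol. The class's rule on this step: -33.4 kcal/mol plus 5.3 kcal/mol gives -28.1 kcal/mol, which is the computed value to the tenth; the nearer estimate is the class's.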